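Look first at what sits around the reacting atoms in `COc1cccc(/[C:3]([CH3:4])=[CH:6]/[CH:1]=[O:2])c1>>COc1cccc([C:3](=[CH2:4])/[CH:6]=[CH:1]\[OH:2])c1`. On the left, C3 carries two groups: the methyl carbon C4 and an aryl ring with a methoxy group meta to the chain. C3 is double-bonded to C6, and C6 is joined to C1, the carbon of an aldehyde group whose oxygen is O2.

Which bonds must change? H4-C4 breaks and H4-O2 forms. In the drawing, C4-C3 rises to a double bond and C3-C6 drops to a single bond. C6-C1 rises to a double bond and C1-O2 drops to a single bond.

As drawn, from left to right, this step is a [1,5] sigmatropic shift of hydrogen from a methyl group, cis to the carbonyl group, to the oxygen of an enone or enal, giving a dienol.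

How high should the climb be? The forecaster reasoned that the cost would lie in breaking H4-C4 while H4-O2 would be only partly made. It thought that the conjugation of the enal would be disrupted at the transition state. It expected the aryl ring to do little for the barrier. And the far end of the step? The forecaster reasoned that an enol should lie above its carbonyl tautomer. It expected the conjugation of the dienol to recover part of that loss and still judged the step to be uphill.

Before any energy, you need the convention: barriers are counted from the reactant at its lowest located minimum; unless something else is named they are given in electronic energy, in the gas phase, at ωB97M-V/def2-TZVP//B3LYP-D3(BJ)/def2-SVP.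

For this saddle point, the calculation finds a barrier of 28.3 kcal/mol in electronic energy above the reactant at its lowest located minimum at ωB97M-V/def2-TZVP//B3LYP-D3(BJ)/def2-SVP in the gas phase.

The blind forecast of 38.0 kcal/mol for the barrier in electronic energy above the reactant at its lowest located minimum at ωB97M-V/def2-TZVP//B3LYP-D3(BJ)/def2-SVP in the gas phase came out 9.7 kcal/mol too high.

Now keep the saddle point and go through the kinds of energy. What does zero-point energy do? Next comes a barrier of 25.7 kcal/mol in electronic energy with zero-point energy above the reactant at its lowest located minimum at ωB97M-V/def2-TZVP//B3LYP-D3(BJ)/def2-SVP in the gas phase. For enthalpy, you meet a barrier of 25.0 kcal/mol in enthalpy above the reactant at its lowest located minimum at ωB97M-V/def2-TZVP//B3LYP-D3(BJ)/def2-SVP in the gas phase. The free energy brings a barrier of 26.7 kcal/mol in free energy (harmonic, 1 atm) above the reactant at its lowest located minimum at ωB97M-V/def2-TZVP//B3LYP-D3(BJ)/def2-SVP in the gas phase. With the low modes treated differently, you get a barrier of 26.6 kcal/mol in free energy (low modes after Grimme, 1 atm) above the reactant at its lowest located minimum at ωB97M-V/def2-TZVP//B3LYP-D3(BJ)/def2-SVP in the gas phase.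

What is a standard state? For a free energy of dissolved species, it is the reference concentration at which each species is counted.

On that footing, the calculation has a barrier of 26.7 kcal/mol in free energy (harmonic, 1 M) above the reactant at its lowest located minimum at ωB97M-V/def2-TZVP//B3LYP-D3(BJ)/def2-SVP in the gas phase. The low-mode treatment then gives a barrier of 26.6 kcal/mol in free energy (low modes after Grimme, 1 M) above the reactant at its lowest located minimum at ωB97M-V/def2-TZVP//B3LYP-D3(BJ)/def2-SVP in the gas phase.

Now hold the geometries and vary the method. With the saddle point and the minima on both sides kept as optimised at B3LYP-D3(BJ)/def2-SVP, the barrier in electronic energy above the reactant at its lowest located minimum in the gas phase comes to 26.5 kcal/mol at B3LYP-D3(BJ)/def2-SVP, 30.1 kcal/mol at B3LYP/6-31G(d), 28.0 kcal/mol at M06-2X/6-311+G(d,p), 30.6 kcal/mol at M06-2X/6-31G(d) and 28.3 kcal/mol at ωB97M-V/def2-TZVP.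

Pair by pair, going from B3LYP-D3(BJ)/def2-SVP to B3LYP/6-31G(d)//B3LYP-D3(BJ)/def2-SVP, in electronic energy in the gas phase, raises the barrier, counted from the reactant at its lowest located minimum, by 3.6 kcal/mol. In the same way, going from B3LYP-D3(BJ)/def2-SVP to M06-2X/6-31G(d)//B3LYP-D3(BJ)/def2-SVP, in electronic energy in the gas phase, raises the barrier, counted from the reactant at its lowest located minimum, by 4.1 kcal/mol. Likewise, going from B3LYP-D3(BJ)/def2-SVP to M06-2X/6-311+G(d,p)//B3LYP-D3(BJ)/def2-SVP, in electronic energy in the gas phase, raises the barrier, counted from the reactant at its lowest located minimum, by 1.5 kcal/mol.

What about a continuum solvent? Going from the gas phase to a conductor-like polarizable continuum model of toluene at B3LYP-D3(BJ)/def2-SVP, in electronic energy, moves the barrier, counted from the reactant at its lowest located minimum, by 0.5 kcal/mol, which counts as about the same. Going from the gas phase to the SMD (solvation model based on density) continuum model of toluene at B3LYP-D3(BJ)/def2-SVP, in electronic energy, moves the barrier, counted from the reactant at its lowest located minimum, by 0.5 kcal/mol, which counts as about the same. Going from the gas phase to the SMD (solvation model based on density) continuum model of acetonitrile at B3LYP-D3(BJ)/def2-SVP, in electronic energy, moves the barrier, counted from the reactant at its lowest located minimum, by 0.9 kcal/mol, which counts as about the same.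

Where does the step lead? The path has a reaction energy in electronic energy between the minima at the two ends of the path at ωB97M-V/def2-TZVP//B3LYP-D3(BJ)/def2-SVP in the gas phase that comes to 8.0 kcal/mol. It also has a reaction energy in electronic energy between the minima at the two ends of the path at B3LYP-D3(BJ)/def2-SVP in the gas phase that comes to 10.3 kcal/mol. The calculation shows a reaction energy in electronic energy between the separate, relaxed molecules of the two sides at ωB97M-V/def2-TZVP//B3LYP-D3(BJ)/def2-SVP in the gas phase that comes to 6.9 kcal/mol.

The blind forecast of 10.0 kcal/mol for the reaction energy in electronic energy between the separate, relaxed molecules of the two sides at ωB97M-V/def2-TZVP//B3LYP-D3(BJ)/def2-SVP in the gas phase came out 3.1 kcal/mol too high.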